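I start where the forecaster started. The forecaster pictured a cyclic fragmentation in which the electrons would run once around the ring of reacting atoms. It reasoned that six electrons moving in a cycle should give one roughly synchronous transition state.

Let me lay out the structures for myself. The reactant is `C#[C:6]/[C:5](C)=[CH:1]\[CH:9](O)[OH:4]`. C9 carries two hydroxyl groups, and one of them is O4 with H4. C9 is bonded to C1. C1 is double-bonded to C5. C5 carries a methyl group and the ethynyl carbon C6. The products are `[O:4]=[CH:9]O`, `[CH:1]#[C:5]C` and `C#[CH:6]`. Three fragments come from one molecule. I read off what has to happen. O4-H4 breaks. C6-H4 forms. C9-C1 breaks. C5-C6 breaks. In the drawing C9-O4 rises to a double bond, and C1-C5 rises to a triple bond. The atoms H4, O4, C9, C1, C5 and C6 close the loop, a ring of six at the transition state.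

Now the forecaster's case for the barrier. The forecaster argued that two carbon-carbon single bonds would have to be largely severed. It thought that the extra pi bond of a new triple bond should pay back only weakly. The forecaster concluded that the barrier should be that of an ordinary fragmentation of this cyclic type, raised by the double cleavage.

Next the position of the saddle point. The forecaster assumed that the energies of reactant and products would lie close. It reasoned that the transition state should therefore be central.

Then the lengths. The forecaster expected both breaking carbon-carbon bonds to be strongly stretched at the saddle point. It thought that the second hydroxyl group on C9 would support the developing carbonyl, so that C9-C1 should stretch more willingly than C5-C6.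

That is the forecast. Now I go through the computed path item by item.

I begin with geometry. I take C9-C1. The optimised structures show C9-C1 measuring 1.52 Å at the reactant end of the path and C9-C1 measuring 2.12 Å at the transition state. On this length, the forecast of 2.15 Å for C9-C1 was 0.03 Å too long, which counts as a hit.

Now the other carbon-carbon bond. In the calculation I find C5-C6 measuring 1.44 Å at the reactant end of the path and C5-C6 measuring 1.92 Å at the transition state. The forecast of 2.05 Å for C5-C6 was 0.13 Å too long, which counts as a hit.

The hydrogen is next. Where does H4 sit at the saddle point? The geometry there has O4-H4 measuring 1.53 Å and C6-H4 measuring 1.14 Å.

Lengths alone do not tell me how far each bond has come. I need bond orders, and a convention for them: charges are IAO charges and bond orders are Wiberg bond orders in the IAO basis, at B3LYP-D3(BJ)/def2-SVP. For the hydrogen transfer, O4-H4 stands at 82% of its change in bond order at the transition state, and C6-H4 stands at 79% of its change in bond order. For the skeleton, C9-C1 stands at 64% of its change in bond order, and C5-C6 stands at 58% of its change in bond order. Across the set, on average the four forming and breaking bonds stand at 71% of their change in bond order. As to where on the path the saddle point lies, the blind forecast that the transition state would be central does not hold: the saddle point is late.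

One more question about the shape of the path. How many stages does it have? The path has a single stage.

Only the energy is left. I fix the convention before any value: energies are given in electronic energy at ωB97M-V/def2-TZVP//B3LYP-D3(BJ)/def2-SVP in the gas phase, unless something else is named, and a barrier is counted from the minimum at the reactant end of the path. The two ends of the path are separated by a reaction energy of 30.4 kcal/mol in electronic energy between the minima at the two ends of the path at ωB97M-V/def2-TZVP//B3LYP-D3(BJ)/def2-SVP in the gas phase. At this level the reaction is more uphill than the forecaster assumed. Then the height of the saddle point. The geometry level itself yields an 85.1 kcal/mol barrier in electronic energy above the minimum at the reactant end of the path at B3LYP-D3(BJ)/def2-SVP in the gas phase. A second functional on the same structures returns a 93.3 kcal/mol barrier in electronic energy above the minimum at the reactant end of the path at M06-2X/def2-TZVP//B3LYP-D3(BJ)/def2-SVP in the gas phase. The reference value is a 93.6 kcal/mol barrier in electronic energy above the minimum at the reactant end of the path at ωB97M-V/def2-TZVP//B3LYP-D3(BJ)/def2-SVP in the gas phase. For the climb, the blind forecast of 55.0 kcal/mol for the barrier in electronic energy above the minimum at the reactant end of the path at ωB97M-V/def2-TZVP//B3LYP-D3(BJ)/def2-SVP in the gas phase was 38.6 kcal/mol too low.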